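A: Two bonds are at stake in `CC(C)C(C(C)C)[S@H+:2][SiH2-:9]>>CC(C)C(C(C)C)[S:2][SiH3:9]`: Si9-H2 forms and S2-H2 breaks.

B: What do the two ends look like?

A: On the left, S2 carries a formal plus charge and Si9 a formal minus charge. S2 is bonded to H2, to Si9 and to a carbon bearing two isopropyl groups. On the right both formal charges are gone, and Si9 carries three hydrogens, the former H2 among them. The step drawn here, read from left to right, is a shift of a hydrogen from sulfur to silicon in the Lewis adduct of a silylene with a single thiol molecule, the second half of the insertion into the S-H bond, computed in the gas phase.

B: So H2 has to travel from S2 to Si9. How high is the saddle point on that path? And is its height one number, or several, depending on the kind of energy, the level and the medium?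

A: Let us fix the terms. Unless something else is named, an energy here is an electronic energy at ωB97M-V/def2-TZVP on geometries from B3LYP-D3(BJ)/def2-SVP in the gas phase and a barrier is counted from the reactant at its lowest located minimum. On that footing the step has a barrier that comes to 18.9 kcal/mol in electronic energy above the reactant at its lowest located minimum at ωB97M-V/def2-TZVP//B3LYP-D3(BJ)/def2-SVP in the gas phase.

B: That is the bare electronic energy. What happens once the vibrations enter, starting with zero-point energy?

A: The calculation then arrives at a barrier that comes to 16.7 kcal/mol in electronic energy with zero-point energy above the reactant at its lowest located minimum at ωB97M-V/def2-TZVP//B3LYP-D3(BJ)/def2-SVP in the gas phase. On the geometry's own level, the barrier, counted from the reactant at its lowest located minimum, falls by 2.2 kcal/mol when electronic energy with zero-point energy takes the place of electronic energy at B3LYP-D3(BJ)/def2-SVP in the gas phase.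

B: And the enthalpy?

A: The enthalpy of activation is the enthalpy difference between the saddle point and the reactant, with vibrational and thermal energy and the pressure-volume term included. Here the step shows a barrier that comes to 16.5 kcal/mol in enthalpy above the reactant at its lowest located minimum at ωB97M-V/def2-TZVP//B3LYP-D3(BJ)/def2-SVP in the gas phase. Seen from the geometry's own level, the barrier, counted from the reactant at its lowest located minimum, falls by 2.4 kcal/mol when enthalpy takes the place of electronic energy at B3LYP-D3(BJ)/def2-SVP in the gas phase.

B: What comes next?

A: The harmonic treatment yields a barrier that comes to 17.1 kcal/mol in free energy (harmonic, 1 atm) above the reactant at its lowest located minimum at ωB97M-V/def2-TZVP//B3LYP-D3(BJ)/def2-SVP in the gas phase.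

B: Does the standard state touch that?

A: On the molar standard state the step has a barrier that comes to 17.1 kcal/mol in free energy (harmonic, 1 M) above the reactant at its lowest located minimum at ωB97M-V/def2-TZVP//B3LYP-D3(BJ)/def2-SVP in the gas phase.

B: And the treatment of the low modes?

A: With that treatment we reach a barrier that comes to 16.9 kcal/mol in free energy (low modes after Grimme, 1 atm) above the reactant at its lowest located minimum at ωB97M-V/def2-TZVP//B3LYP-D3(BJ)/def2-SVP in the gas phase. Its molar counterpart is a barrier that comes to 16.9 kcal/mol in free energy (low modes after Grimme, 1 M) above the reactant at its lowest located minimum at ωB97M-V/def2-TZVP//B3LYP-D3(BJ)/def2-SVP in the gas phase.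

B: Now hold the geometries and change the level. What does each one give?

A: Side by side, on the geometries optimised at B3LYP-D3(BJ)/def2-SVP, the saddle point's and those of the minima on both sides, the barrier in electronic energy above the reactant at its lowest located minimum in the gas phase comes to 15.0 kcal/mol at B3LYP-D3(BJ)/def2-SVP, 16.8 kcal/mol at B3LYP/6-31G(d), 17.3 kcal/mol at M06-2X/6-311+G(d,p), 17.8 kcal/mol at M06-2X/def2-TZVP and 18.9 kcal/mol at ωB97M-V/def2-TZVP.

B: And each against the level of the geometries?

A: Take them in turn. Set against B3LYP-D3(BJ)/def2-SVP, B3LYP/6-31G(d)//B3LYP-D3(BJ)/def2-SVP raises the barrier, counted from the reactant at its lowest located minimum, by 1.8 kcal/mol; both barriers are in electronic energy in the gas phase. Next, set against B3LYP-D3(BJ)/def2-SVP, M06-2X/6-311+G(d,p)//B3LYP-D3(BJ)/def2-SVP raises the barrier, counted from the reactant at its lowest located minimum, by 2.3 kcal/mol; both barriers are in electronic energy in the gas phase. The third case runs likewise: set against B3LYP-D3(BJ)/def2-SVP, M06-2X/def2-TZVP//B3LYP-D3(BJ)/def2-SVP raises the barrier, counted from the reactant at its lowest located minimum, by 2.8 kcal/mol; both barriers are in electronic energy in the gas phase.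

B: What about a continuum in place of the gas phase?

A: Acetonitrile comes in two models. With the conductor-like one, at B3LYP-D3(BJ)/def2-SVP, in electronic energy, a conductor-like polarizable continuum model of acetonitrile in place of the gas phase raises the barrier, counted from the reactant at its lowest located minimum, by 4.8 kcal/mol. With the other, at B3LYP-D3(BJ)/def2-SVP, in electronic energy, the SMD (solvation model based on density) continuum model of acetonitrile in place of the gas phase raises the barrier, counted from the reactant at its lowest located minimum, by 4.7 kcal/mol. Toluene also comes in two. Again with the conductor-like model, at B3LYP-D3(BJ)/def2-SVP, in electronic energy, a conductor-like polarizable continuum model of toluene in place of the gas phase raises the barrier, counted from the reactant at its lowest located minimum, by 2.6 kcal/mol. With the other, at B3LYP-D3(BJ)/def2-SVP, in electronic energy, the SMD (solvation model based on density) continuum model of toluene in place of the gas phase raises the barrier, counted from the reactant at its lowest located minimum, by 2.1 kcal/mol.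

B: Where does the step lead, once H2 has reached Si9?

A: The geometry's own level finds a -44.2 kcal/mol reaction energy in electronic energy between the minima at the two ends of the path at B3LYP-D3(BJ)/def2-SVP in the gas phase. The home level finds a -45.6 kcal/mol reaction energy in electronic energy between the minima at the two ends of the path at ωB97M-V/def2-TZVP//B3LYP-D3(BJ)/def2-SVP in the gas phase.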